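Groups first. In `C/[CH:4]=[CH:6]/[CH:2]=[CH:1]/C(C)=O` an acetyl group sits on C1 and a methyl group on C4, the two ends of the carbon chain C1, C2, C6, C4, with C1-C2 and C6-C4 drawn double and C2-C6 drawn single. C1, C2, C6 and C4 each carry one hydrogen. In `C[N:7]=[O:3]`, nitrosomethane, a methyl group sits on N7, and N7-O3 is drawn double; O3 carries nothing else. The reaction as drawn: `CC(=O)/[CH:1]=[CH:2]/[CH:6]=[CH:4]/C.C[N:7]=[O:3]>>CC(=O)[C@H:1]1[CH:2]=[CH:6][C@@H:4](C)[O:3][N:7]1C`

The step drawn here, read from left to right, is a hetero-Diels-Alder reaction of a diene with a heterodienophile.

Two bonds form: C1-N7 and C4-O3. C1-C2 drops to a single bond, C6-C4 drops to a single bond, N7-O3 drops to a single bond, and C2-C6 rises to a double bond. New in `CC(=O)[C@H:1]1[CH:2]=[CH:6][C@@H:4](C)[O:3][N:7]1C` is a six-membered ring closed through N7 and O3, with one carbon-carbon double bond in it. C1 now bears the acetyl group and N7, C4 bears the methyl group and O3, and both carbons are drawn as stereocentres.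

In this class two molecules meet at the saddle point; its barriers here are measured from the separated molecules, at B3LYP-D3(BJ)/def2-SVP, gas phase, on that level's own geometries and harmonic frequencies. To the electronic barrier is added the change in zero-point energy, the energy that a molecule's vibrations keep even at absolute zero. This step's barrier: 3.8 kcal/mol in electronic energy, 6.4 kcal/mol with zero-point energy; the correction is +2.6 kcal/mol. 630 steps counted for the class: a median correction of +2.0 kcal/mol, four in five between +1.4 kcal/mol and +2.5 kcal/mol; this step's correction lies over that range. The rule to carry over: electronic barrier plus 2.0 kcal/mol gives the barrier with zero-point energy, within 0.6 kcal/mol for at least four in five counted steps. Checked on this step itself: 5.8 kcal/mol from the rule, 6.4 kcal/mol from the calculation, a distance of 0.6 kcal/mol, inside the margin; the margin is the greater distance from the median to an end of the range, so a step past the end nearer the median may still fall inside it. With the geometries unchanged, a better level, ωB97M-V/def2-TZVP, gives this step an electronic barrier of 13.1 kcal/mol.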